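A: On seeing `COCC[Se@@](C)=O`, the forecaster thought of an internal elimination through a ring of five atoms. The reaction as drawn is `CO[CH2:3][CH2:6][Se@@:5](C)=[O:1]>>CO[CH:3]=[CH2:6].C[Se:5][OH:1]`. O1 sits on Se5, Se5 is bonded to C6, C6 to C3, and C3 carries H3 and the methoxy group.

B: What must change, read off the drawing alone?

A: H3-O1 forms, H3-C3 breaks and C6-Se5 breaks. The products are `C=COC` and `C[Se]O`.

B: How did the forecaster get from there to a barrier?

A: The forecaster reasoned that the polarized bond between selenium and oxygen would make O1 basic. It reasoned that the bond from carbon to selenium should be weak and long. The forecaster expected O1 to reach H3 with ease. It thought the methoxy oxygen on C3 would stabilize the growing double bond, and that this help would carry over to the transition state. From all this the forecaster expected an easy climb.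

B: And the geometry at the top?

A: The forecaster pictured C6-Se5 as stretched but still held. It thought H3 would stand roughly midway between C3 and O1. The forecaster judged that both changes would be partly advanced, and that the transition state should therefore be central.

B: Then the saddle point itself. Where do the three distances stand?

A: The calculation gives 1.30 Å for H3-O1 and 1.32 Å for H3-C3 and 2.49 Å for C6-Se5 at the transition state. For reference, the same path has H3-C3 measuring 1.10 Å at the reactant end of the path and C6-Se5 measuring 2.01 Å.

B: Is the five-atom ring flat?

A: The geometry shows an angle H3-C3-C6-Se5 of -17° at the transition state.

B: Distances are one gauge. What about bond orders?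

A: A definition comes before them: by bond order is meant the Wiberg bond order in the IAO basis, by charge the IAO charge, at B3LYP-D3(BJ)/def2-SVP. With that, the calculation gives an H3-O1 bond order of 0.39 at the transition state, an H3-C3 bond order of 0.49 and a C6-Se5 bond order of 0.45. The carbon-carbon link shows a C3-C6 bond order of 1.32.

B: How do the two breaking bonds compare?

A: By the calculation, the bond order of H3-C3 at the transition state, 0.49, and that of C6-Se5, 0.45, are about the same. As a measure of progress, on average the three forming and breaking bonds stand at 47% of their change in bond order at the transition state. In the calculation H3-O1, H3-C3 and C6-Se5 are about equally far along at the transition state, and the path runs in one stage.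

B: Which atoms move in the imaginary mode?

A: The saddle point has a single imaginary frequency of 1097i cm-1. Within that mode, H3-O1 makes up 53% of the stretching of the three forming and breaking bonds in the imaginary mode, and H3-C3 makes up 47% of the stretching of the three forming and breaking bonds in the imaginary mode. For the selenium end, C6-Se5 makes up 0% of the stretching of the three forming and breaking bonds in the imaginary mode.

B: Does charge shift within the ring?

A: For selenium the calculation gives Se5 with a charge of 1.07 e at the reactant end of the path and Se5 with a charge of 0.70 e at the transition state. For oxygen it gives O1 with a charge of -0.88 e at the reactant end of the path and O1 with a charge of -0.72 e at the transition state.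

B: Now the height. On what footing are the energies quoted?

A: The convention is this: energies are given in electronic energy at ωB97M-V/def2-TZVP//B3LYP-D3(BJ)/def2-SVP in the gas phase, unless something else is named, and a barrier is counted from the reactant at its lowest located minimum. The calculation gives a barrier of 28.3 kcal/mol in electronic energy above the reactant at its lowest located minimum at ωB97M-V/def2-TZVP//B3LYP-D3(BJ)/def2-SVP in the gas phase.

B: How does that number depend on the method?

A: According to the calculations, on this one geometry the barrier in electronic energy above the reactant at its lowest located minimum in the gas phase comes to 20.6 kcal/mol at B3LYP-D3(BJ)/def2-SVP, 23.1 kcal/mol at B3LYP-D3(BJ)/def2-TZVP, 24.4 kcal/mol at M06-2X/def2-SVP, 25.5 kcal/mol at ωB97M-V/def2-SVP and 28.3 kcal/mol at ωB97M-V/def2-TZVP.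

B: And a surrounding medium?

A: In the calculation, going from the gas phase to a conductor-like polarizable continuum model of toluene at B3LYP-D3(BJ)/def2-SVP, in electronic energy, raises the barrier by 1.2 kcal/mol. Likewise, going from the gas phase to a conductor-like polarizable continuum model of acetonitrile at B3LYP-D3(BJ)/def2-SVP, in electronic energy, raises the barrier by 2.2 kcal/mol.

B: What of the balance between the two sides?

A: The calculation gives a reaction energy of -1.8 kcal/mol in electronic energy between the separate, relaxed molecules of the two sides at ωB97M-V/def2-TZVP//B3LYP-D3(BJ)/def2-SVP in the gas phase.

B: Then the guesses, one at a time. The climb?

A: On the barrier, the blind forecast of 18.0 kcal/mol for the barrier in electronic energy above the reactant at its lowest located minimum at ωB97M-V/def2-TZVP//B3LYP-D3(BJ)/def2-SVP in the gas phase came out 10.3 kcal/mol too low.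

B: The bond to hydrogen?

A: On that length, the blind forecast of 1.35 Å for H3-C3 at the transition state came out 0.03 Å too long, which counts as a hit.

B: The bond to selenium?

A: There, the forecast of 2.35 Å for C6-Se5 came out 0.14 Å too short, which counts as a hit.

B: And the character of the saddle point?

A: On its position, the blind forecast that the transition state would be central holds: the transition state is central.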